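Look at the two molecules on the board, `C[N:9]=[N+:2]=[N-:5]` and `C/[CH:1]=[CH:7]\C1CCC1`. What sits on the atoms that will react? In the azide, N9 carries a methyl group, N2 stands in the middle of the chain with no substituent, and N5 at the end of the chain is bare. In the alkene, C1 carries a methyl group and C7 carries a cyclobutyl ring, and as drawn the two groups stand cis across C1-C7. So each end of the double bond bears one substituent, while one end of the azide bears a methyl group and the other bears nothing.

What can these two do to each other? N9 and N5 must each bond to one end of the alkene, so a ring of five atoms closes. There are two ways to line the molecules up, and you can read both from the drawings. Path 1 is `C[N:9]=[N+:2]=[N-:5].C/[CH:1]=[CH:7]\C1CCC1>>C[N:9]1[N:2]=[N:5][C@H:7](C2CCC2)[C@@H:1]1C`: N9-C1 forms and N5-C7 forms. The methyl-bearing nitrogen bonds to the methyl-bearing carbon here, and the bare nitrogen bonds to the carbon with the ring. Path 2 is `C[N:9]=[N+:2]=[N-:5].C/[CH:1]=[CH:7]\C1CCC1>>C[N:9]1[N:2]=[N:5][C@@H:1](C)[C@H:7]1C1CCC1`: N9-C7 forms and N5-C1 forms. Now the methyl-bearing nitrogen bonds to the carbon with the ring, and the bare nitrogen bonds to the carbon with the methyl group. Notice that the reacting atoms are the same in both cases, and the pairing is what differs. On both paths C1-C7 drops to a single bond and N9-N2 drops to a single bond. The products are `C[C@H]1[C@@H](C2CCC2)N=NN1C` from path 1 and `C[C@@H]1N=NN(C)[C@@H]1C1CCC1` from path 2.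

Which line-up should have the lower barrier? The forecaster reasoned that the methyl group and the cyclobutyl ring would act on the two ends of the double bond to a similar degree. It reasoned that any orbital preference should be small. The forecaster expected that path 2 would bring the cyclobutyl ring and the methyl group on N9 into close contact at the transition state, and that this contact would raise its barrier relative to path 1. The forecaster expected that path 1 would have the lower barrier.

What follows is electronic energy at ωB97M-V/def2-TZVP on geometries from B3LYP-D3(BJ)/def2-SVP in the gas phase, with each barrier counted from the separated molecules, wherever nothing else is named. On the two barriers, the blind forecast that path 1 would have the lower barrier does not hold: the barrier in electronic energy above the separated molecules at ωB97M-V/def2-TZVP//B3LYP-D3(BJ)/def2-SVP in the gas phase on path 2, 19.9 kcal/mol, and that on path 1, 19.9 kcal/mol, are about the same. How far apart are they? The barrier in electronic energy above the separated molecules at ωB97M-V/def2-TZVP//B3LYP-D3(BJ)/def2-SVP in the gas phase of path 1 and that of path 2 lie 0.0 kcal/mol apart, which counts as about the same. Path 2 and path 1 lie too close to name a winner.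

Now go inside the two transition states. At each one the reacting atoms form a ring of five atoms. Turn to the forming bonds: the bond orders are of Wiberg's kind, in the IAO basis, at B3LYP-D3(BJ)/def2-SVP. Take path 1 now. N9-C1 has made 32% of its change in bond order at the transition state of path 1, and N5-C7 has made 36% of its change in bond order. Path 2 has its own pair of bonds: N9-C7 has made 31% of its change in bond order at the transition state of path 2, and N5-C1 has made 38% of its change in bond order. Do those shares put the saddle points near the start of the path or near the end? The transition state is early in both paths. Set the two paths side by side: the two paths are about the same in the mean share of their change in bond order that the two forming bonds have made and the synchronicity, all at the transition state.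

And how do the two products compare in energy? The reaction energy in electronic energy between the separate, relaxed molecules of the two sides at ωB97M-V/def2-TZVP//B3LYP-D3(BJ)/def2-SVP in the gas phase on path 2, -33.6 kcal/mol, and that on path 1, -33.7 kcal/mol, are about the same. There is a second pair of barriers to set beside the first: the barrier in electronic energy above the separated molecules at B3LYP-D3(BJ)/def2-SVP in the gas phase on path 2, 13.6 kcal/mol, and that on path 1, 13.8 kcal/mol, are about the same.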